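Let us put the step on the board and look at it slowly: `c1(ccccc1)-c1c(c(cc(C)c1-c1ccccc1)[CH:8]=[O:4])C.[N:6]1([C@@H](CCC1)[C:1](=O)[OH:5])/[CH:7]=[CH:11]/C>>c1c(C)c(-c2ccccc2)c(-c2ccccc2)c(C)c1[C@H:8]([C@H:11](C)/[CH:7]=[N+:6]1/[C@@H](CCC1)[C:1]([O-:5])=O)[OH:4]`.

The forecaster pictured C11 attacking C8 of the aldehyde, with the acid delivering H5 to O4. As drawn, the step is an addition of a proline enamine to an aldehyde.

Let us read the drawing before we go on. C8-C11 forms, O4-H5 forms and H5-O5 breaks. C7-C11 turns into a single bond, N6-C7 becomes a double bond and C8-O4 drops to a single bond. The product carries a positive charge on N6 and a negative charge on O5.

Now back to the forecaster's reasoning. The forecaster reasoned that separating charge should be costly here. It reasoned that the carbon-carbon bond and the proton shift should stay coupled for that reason. The forecaster expected O4 to grow strongly basic as C8-C11 shortens and to pull H5 away from O5. It expected O4-H5 to be short but clearly stretched at the saddle point.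

The forecaster judged C8-C11 to be fairly ordinary for an enamine adding to an aldehyde. The forecaster thought conjugation with the ring should make the carbonyl slightly less electrophilic, and that the transition state should sit a little later than for an aliphatic aldehyde.

On the height, the forecaster pictured the two molecules bound to each other in electronic energy, well below the separate molecules. It reasoned that the transition state should climb back to about the separated level or slightly below, helped by dispersion with the large biaryl substrate. Joining two molecules should then cost free energy at standard pressure. The forecaster concluded that these two terms should fix its figure for the barrier.

Now we turn to what was computed, and we begin with the height.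

Energies are gas-phase free energy (298 K, 1 atm, Grimme's treatment of low modes), counted from the separated molecules, except where stated.

Energies and structures were produced by OrbMol v2, which is a neural network potential.

For our step the calculation shows a barrier of 26.6 kcal/mol. A single initial conformer stands behind the barrier.

The blind guess of 15.0 kcal/mol for the barrier lay 11.6 kcal/mol too low.

Comparing the two sides of the equation on the board, we write down a reaction energy of 14.7 kcal/mol between the separated, relaxed molecules of both sides.

What about the new carbon-carbon bond? In the product we have C8-C11 of length 1.58 Å at the product end of the path, and the computed saddle point shows C8-C11 measuring 2.11 Å in the transition structure.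

The guess of 2.00 Å for C8-C11 came out 0.11 Å too short.

Let us look at the other bonds on our list.

Wiberg bond orders were computed with GFN2-xTB.

Around the new bond we find a bond order of 0.37 for C8-C11 in the transition structure, beside a bond order of 1.36 for C7-C11 and a bond order of 1.42 for N6-C7. On the two oxygen-bearing carbons we read a bond order of 1.34 for C8-O4 and a bond order of 1.36 for O5-C1. For the proton we have a bond order of 0.53 for O4-H5 and a bond order of 0.29 for H5-O5.

Now the proton's distances. On the acid side, the reactant has an H5-O5 distance of 0.98 Å at the reactant end of the path, and the saddle point has an H5-O5 length of 1.29 Å at the transition state.

On the aldehyde oxygen, the product has O4-H5 of length 0.98 Å at the product end, and the saddle point has an O4-H5 length of 1.12 Å in the transition structure.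

The forecast of 1.20 Å for O4-H5 was 0.08 Å too long. The potential imitates ωB97M-V/def2-TZVPD. The energy of the saddle point was lowered by three tenths of a kcal/mol, to agree with DFT on steps of this kind.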